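A: Start from the ring as drawn, `N[c:6]1[c:5](O)[n:3][nH:7][cH:8]1`. It has five members. C6 carries the amino group, C5 the hydroxy group, C8 a hydrogen, and N7 its own hydrogen. N3 has no substituent outside the ring.

B: And the product?

A: `N[C:6]1=[C:5](O)[N:3]2[CH:8]1[NH:7]2`. One new bond, C8-N3, forms across the ring. N7 is bonded to both of these atoms, so a ring of three atoms closes: N3, C8 and N7. The other side is a ring of four atoms: C6, C5, N3 and C8. As drawn, no bond is cut and nothing leaves.

B: What would one say from the structures alone?

A: A forecaster argued that the ring would give up its delocalised stabilisation to buy one sigma bond. It reasoned that the product should also pay for two small fused rings. It therefore expected a very costly climb, in the range it assumed for ring-to-bicycle valence isomerisations.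

B: And the position of the saddle point?

A: The forecaster reasoned that a step ending so high in energy should have a late transition state. It expected the C8-N3 distance to be close to its final value there.

B: Any intermediate on the way?

A: The forecaster thought that the two substituents would open no route to one. With a single bond to make, it expected one continuous motion in one stage.

B: Then the conventions, and along the path we go.

A: On energies, unless something else is named, an energy here is an electronic energy at B3LYP-D3(BJ)/def2-SVP in the gas phase, and a barrier is counted from the minimum at the reactant end of the path. On the electronic bookkeeping, the bond orders are of Wiberg's kind, in the IAO basis and the charges are IAO charges. The thing to watch is the gap between C8 and N3 at the top of the profile: 21% into the stretch of the path in which the bonds change, the electronic energy at B3LYP-D3(BJ)/def2-SVP in the gas phase stands at 106.4 kcal/mol above the minimum at the reactant end of the path; C8-N3 is 1.90 Å long (bond order 0.48).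

B: So how high is the climb?

A: The calculation gives a 106.4 kcal/mol barrier in electronic energy above the minimum at the reactant end of the path at B3LYP-D3(BJ)/def2-SVP in the gas phase. Single points on the same geometries give a 102.4 kcal/mol barrier in electronic energy above the minimum at the reactant end of the path at ωB97M-V/def2-TZVP//B3LYP-D3(BJ)/def2-SVP in the gas phase. On the height: the blind forecast of 70.0 kcal/mol for the barrier in electronic energy above the minimum at the reactant end of the path at B3LYP-D3(BJ)/def2-SVP in the gas phase came out 36.4 kcal/mol too low.

B: And on where the saddle point lies?

A: The blind forecast that the transition state would be late does not hold: judged by how far the bond changes have come, the transition state is central.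

B: Now look near the product end. How close have C8 and N3 come, and where does the energy stand?

A: The calculation gives this: 89% into the stretch of the path in which the bonds change, the electronic energy at B3LYP-D3(BJ)/def2-SVP in the gas phase stands at 88.7 kcal/mol above the minimum at the reactant end of the path; C8-N3 is 1.59 Å long (bond order 0.88).

B: Is there any pause between those two points?

A: On the course of the path, the blind forecast that the path would run in one stage holds: along the path the bonds change in one stage.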